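`[Pd+:5]([c:6]1cnc2[nH]c(nc2c1N1C[C@@H](NC(=O)C)CC1)-c1cn(C)nc1C)(<-[P:3](C)(C)C)<-[OH:1][B-:2]([c:4]1ccc(F)cc1)(O)O`

Begin with what stays put on both sides of the arrow: C6 remains on Pd5, P3 remains on Pd5, and O1 sits on both Pd5 and B2 throughout. You asked which group actually moves, and here is the step: `[Pd+:5]([c:6]1cnc2[nH]c(nc2c1N1C[C@@H](NC(=O)C)CC1)-c1cn(C)nc1C)(<-[P:3](C)(C)C)<-[OH:1][B-:2]([c:4]1ccc(F)cc1)(O)O>>[Pd:5]([c:6]1c(N2C[C@H](CC2)NC(C)=O)c2c([nH]c(-c3c(C)nn(C)c3)n2)nc1)(<-[OH:1][B:2](O)O)([c:4]1ccc(F)cc1)<-[P:3](C)(C)C`

The step is the transmetalation of an aryl boronate to palladium. The drawing gives the answer once you compare the atoms around palladium and boron on each side. The neural network potential OrbMol v2 supplied both energies and geometries.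

Read palladium first. C6 belongs to a six-membered ring with one nitrogen, fused to a five-membered ring with two nitrogens. That fused system carries a dimethylpyrazole on its five-membered ring, and next to C6 it carries a pyrrolidine, attached through the ring nitrogen, with an acetamido group on a ring carbon. All of this comes through the step untouched. The phosphine is trimethylphosphine, bound through P3.

Now read boron. On the left, B2 holds a fluorophenyl ring, two hydroxy groups and O1, with the fluorine opposite C4. The plus sign on Pd5 and the minus sign on B2 appear only on the left of the arrow. On the right, B2 holds three oxygens and stays on palladium through O1. The fluorophenyl ring is the traveller. The bond Pd5-C4 is completed, and C4-B2 is lost. At the start C4 is bound to B2 and already reaches the fourth site on Pd5.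

The drawing leaves the shape open, so take it as questions. How far along are the two bonds at the top of the barrier? Pd5-C4 comes to 2.15 Å at the top of the barrier, against 2.36 Å in the starting form and 2.05 Å in the final form. C4-B2 moves from 1.65 Å in the starting form to 2.04 Å at the top of the barrier.

What happens to the bridge through O1 meanwhile? B2-O1 is 1.54 Å in the starting form, 1.46 Å at the top of the barrier and 1.40 Å in the final form. Pd5-O1 is 2.14 Å in the starting form and 2.17 Å at the top of the barrier.

Which groups face each other across palladium? At the top of the barrier C4 stands opposite P3, and O1 opposite C6. The angle P3-Pd5-C4 goes from 175° at the top of the barrier to 175° in the final form. No further arrangement of the groups round palladium was computed.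

And what happens to the phosphine on the metal? Pd5-P3 passes from 2.23 Å through 2.29 Å at the top of the barrier to 2.35 Å.

All of these distances and the energies ahead share one origin. The potential was built to copy ωB97M-V in def2-TZVPD.

Finally, what does the journey cost? Values are gas-phase electronic energy, measured from the first minimum, except where stated. The step takes a climb of 12.3 kcal/mol in electronic energy to the saddle point, and the thermal treatment gives a free energy barrier of 11.3 kcal/mol at 298 K (Grimme's treatment of low modes). The barrier belongs to one starting conformer.

The second minimum sits 2.3 kcal/mol above the first in electronic energy. The free energy of the step at 298 K comes to 1.0 kcal/mol. The final form faces a barrier of 10.0 kcal/mol in electronic energy for the way back.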